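Bonds to make and break, by label, from `[BH3-:3][NH3+:9].C[CH:1]=[O:2]>>[BH2:3][NH2:9].C[CH2:1][OH:2]`: H9-O2 and H3-C1 are new, H9-N9 and B3-H3 are gone. The step drawn here, read from left to right, is a transfer of two hydrogens from an amine borane to a carbonyl group. Left side, for my later self: `[BH3-:3][NH3+:9]` is ammonia borane and `C[CH:1]=[O:2]` is acetaldehyde. Right side: `[BH2:3][NH2:9]` is aminoborane and `C[CH2:1][OH:2]` is ethanol. In the amine borane, B3 is the boron and N9 the nitrogen. In the carbonyl group, O2 is the oxygen and C1 the carbon, which carries a methyl group. On the right, O2 is the oxygen of a hydroxyl group and C1 is a methylene carbon. C1-O2 drops to a single bond. Formal charges as drawn: minus on B3 and plus on N9 on the left, none on the right. Worth noting for the bookkeeping: the two lost bonds sit on two different atoms of one molecule, and the two new bonds sit on two different atoms of the other. H9 and H3 both end up in ethanol.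

Throughout this class two molecules become two others; the two reaction energies told here are taken between the separate, relaxed molecules of the two sides, as the product side's energy less the reactant side's; the geometries, the harmonic frequencies and the energies all come from one level, B3LYP-D3(BJ)/def2-SVP in the gas phase. This step's reaction energy is -21.1 kcal/mol in electronic energy and -19.2 kcal/mol with zero-point energy: a correction of +1.9 kcal/mol. The correction is a change in zero-point energy, the energy that every vibration keeps even at absolute zero: the product side's less the reactant side's. Over 2,071 computed steps of every class in which two molecules become two others (up to 23 non-hydrogen atoms), the correction has a median of +1.2 kcal/mol, and four in five lie between -0.2 kcal/mol and +1.8 kcal/mol; for a similar step of a class not counted here: add 1.2 kcal/mol to its electronic reaction energy; margin 1.4 kcal/mol. A step run backwards has the opposite correction, though, so that estimate holds only for steps like those counted. In this class by itself 296 steps are counted: a median correction of +1.7 kcal/mol, with four in five from +1.1 kcal/mol to +2.2 kcal/mol; this step lies inside that range. With the class known, add 1.7 kcal/mol to a further step's electronic reaction energy to get the one with zero-point energy, with a margin of 0.6 kcal/mol, as far as that range reaches from the median; such a margin covers the correction alone and says nothing of how accurate either reaction energy is. This step by the coarser rule: -19.9 kcal/mol, against -19.2 kcal/mol from the calculation, a gap of 0.7 kcal/mol, inside that rule's margin of 1.4 kcal/mol. The class's rule on this step: -21.1 kcal/mol plus 1.7 kcal/mol gives -19.4 kcal/mol, 0.2 kcal/mol from the computed -19.2 kcal/mol, inside the class's margin of 0.6 kcal/mol; of the two the class's rule lands nearer.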